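What happens, bond by bond, in `CO/[CH:1]=[CH:3]/[CH:7]=[CH2:2].C[C:5](C1CC1)=[S:8]>>CO[C@@H:1]1[CH:3]=[CH:7][CH2:2][C@@:5](C)(C2CC2)[S:8]1`?

Let us start with the frontier orbitals, and with names for the two molecules: partner A is `[CH2:2]=[CH:7]/[CH:3]=[CH:1]/OC`, which bears C1, C2, C3 and C7, and partner B is `C[C:5](=[S:8])C1CC1`, which bears C5 and S8. Partner A has the HOMO of partner A at -5.8 eV at B3LYP-D3(BJ)/def2-SVP and the LUMO of partner A at -0.5 eV at B3LYP-D3(BJ)/def2-SVP. Partner B has the HOMO of partner B at -5.8 eV at B3LYP-D3(BJ)/def2-SVP and the LUMO of partner B at -1.8 eV at B3LYP-D3(BJ)/def2-SVP. Now pair each filled orbital with the empty orbital of the other molecule. Which pairing lies closer in energy? The gap from the HOMO of partner B to the LUMO of partner A at B3LYP-D3(BJ)/def2-SVP, 5.3 eV, is larger than the gap from the HOMO of partner A to the LUMO of partner B at B3LYP-D3(BJ)/def2-SVP, 4.0 eV.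

With that in hand, turn to the drawing. The step drawn here, read from left to right, is a hetero-Diels-Alder reaction of a diene with a thiocarbonyl compound.

Two bonds must form. C2-C5 joins the methylene end of the chain to the thiocarbonyl carbon, and C1-S8 joins the carbon bearing the methoxy group to sulfur. C5 also carries a methyl group and a cyclopropyl group. Nothing breaks outright, but the remaining bonds have to reorganise: C5-S8 drops to a single bond, C2-C7 and C3-C1 each drop to a single bond, and C7-C3 rises to a double bond. The product is a six-membered ring containing one sulfur atom.

That leaves several open questions. How long are the two new bonds at the transition state? How far has each come, and does one run ahead of the other? Which partner gives up charge? How high is the barrier, and where does the step end?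

Take the geometry. The transition state is an exo one, and its reacting atoms form a ring of six. The optimised structure has C2-C5 at 2.17 Å and C1-S8 at 2.67 Å at the transition state. The path ends with C2-C5 measuring 1.54 Å at the product end of the path and C1-S8 measuring 1.86 Å.

How far has each bond come? To answer that we need a measure: charges are IAO charges and bond orders are Wiberg bond orders in the IAO basis, at B3LYP-D3(BJ)/def2-SVP. On that measure, C2-C5 stands at 40% of its change in bond order at the transition state, and C1-S8 stands at 25% of its change in bond order. Comparing the two, at the transition state, C2-C5 is further along than C1-S8. The calculation puts a synchronicity of 0.77 at the transition state. The two forming bonds have made 33% of their change in bond order on average at the transition state, and the transition state is early. As for the whole path, along the path the bonds change in one stage.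

Which way does charge move? Partner A has given up 0.21 e of charge at the transition state, and partner B has taken up 0.21 e of charge at the transition state.

Now for the energies. The level is B3LYP-D3(BJ)/def2-TZVP//B3LYP-D3(BJ)/def2-SVP in the gas phase, the energies are given in electronic energy and a barrier is counted from the separated molecules, unless something else is named. For this step the calculation gives an 11.0 kcal/mol barrier in electronic energy above the separated molecules at B3LYP-D3(BJ)/def2-TZVP//B3LYP-D3(BJ)/def2-SVP in the gas phase.

What does it cost to bend each partner into shape, and what does their contact pay back? The 14.8 kcal/mol of electronic energy to distort partner A, the 11.3 kcal/mol of electronic energy to distort partner B and the electronic interaction energy of -19.0 kcal/mol between them add up to the barrier of 7.1 kcal/mol in electronic energy above the separated molecules at B3LYP-D3(BJ)/def2-SVP in the gas phase.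

Where does the step end? It closes with a reaction energy of -22.9 kcal/mol in electronic energy between the separate, relaxed molecules of the two sides at B3LYP-D3(BJ)/def2-TZVP//B3LYP-D3(BJ)/def2-SVP in the gas phase. With the geometries unchanged, a better level, ωB97M-V/def2-TZVP, gives this step a barrier of 13.5 kcal/mol and a reaction energy of -32.1 kcal/mol.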